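In `CC(=O)O/[CH:2]=[CH:4]/[O:9][CH2:8][C:5]#[CH:6]>>CC(=O)O[C@H:2]([CH:6]=[C:5]=[CH2:8])[CH:4]=[O:9]` one bond has to be made, C2-C6, and one has to be broken, O9-C8. The step drawn here, read from left to right, is a propargyl Claisen-type [3,3]-sigmatropic rearrangement to an allene.

The reactant is an open chain in which O9 joins two unsaturated units. On one side of O9 stands the carbon-carbon double bond C2-C4, with its two oxygen substituents drawn trans to each other. C2 carries one hydrogen and the acetoxy group, attached through the ester oxygen. C4 carries one hydrogen and O9. On the other side, O9 is bound to the methylene carbon C8, which carries two hydrogens and is attached to C5. C5 and C6 share a triple bond: C5 bears no hydrogen, and C6 is the terminal alkyne carbon with one hydrogen.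

Read along the chain, the atoms C2, C4, O9, C8, C5 and C6 run in that order, with C2 and C6 at its two ends. C2-C6 forms between these ends, and O9-C8 breaks at the centre of the chain. C2-C4 drops to a single bond. C4-O9 rises to a double bond. C8-C5 rises to a double bond. C5-C6 drops from a triple to a double bond. At the saddle point the reacting atoms form a ring of six atoms. The acetoxy group stands outside this ring, and none of its bonds is among those that change.

The product holds two new units: an aldehyde group, made up of C4, its hydrogen and O9, and an allene, C6, C5 and C8, with C8 as a terminal methylene. C2 now bears a hydrogen, the acetoxy group, C4 and C6, and it is a stereocentre, drawn with one configuration.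

B3LYP-D3(BJ)/def2-SVP, gas phase, for energies, geometries and harmonic frequencies alike; in this class one molecule passes through the saddle point, and both barriers count from the reactant at its lowest located minimum. The energy that vibrations keep at absolute zero, the zero-point energy, differs between starting point and saddle point: that difference is added. The barrier goes from 25.1 kcal/mol in electronic energy to 23.0 kcal/mol with zero-point energy: by -2.1 kcal/mol. 177 reactions counted for the class: a median correction of -1.8 kcal/mol, four in five between -2.0 kcal/mol and -1.1 kcal/mol. Among these reactions a correction of -1.8 kcal/mol brought the electronic barrier to the one with zero-point energy, within a margin of 0.7 kcal/mol, in at least four cases in five. What the median correction gives here, 23.3 kcal/mol, misses the computed 23.0 kcal/mol by 0.3 kcal/mol: inside the margin.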